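I start with what the two paths share. The starting pair is the same in each: the azide `CS(=O)(=O)[N:6]=[N+:4]=[N-:5]` and the alkene `C[C:9](CO)=[CH2:2]`. I read off the azide. N6 carries the methanesulfonyl group, N4 is the middle nitrogen, and N5 is the bare terminal nitrogen. The drawing puts a formal plus charge on N4 and a formal minus charge on N5. Now the alkene. C2 is the methylene end of the double bond. C9 is the substituted carbon, with a methyl group and a hydroxymethyl group on it. Each path joins the two end nitrogens of the azide to the two alkene carbons. Two new bonds form, and a ring of five atoms closes. N6-N4 drops to a single bond. The carbon-carbon double bond drops to a single bond as well. That much is common ground.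

Now the fork, which is a matter of orientation. One way is `CS(=O)(=O)[N:6]=[N+:4]=[N-:5].C[C:9](CO)=[CH2:2]>>CS(=O)(=O)[N:6]1[N:4]=[N:5][C@@:9](C)(CO)[CH2:2]1`. Here N6-C2 forms and N5-C9 forms, and the substituted carbon ends up on the terminal nitrogen. The ring is `C[C@]1(CO)CN(S(C)(=O)=O)N=N1`. The other way is `CS(=O)(=O)[N:6]=[N+:4]=[N-:5].C[C:9](CO)=[CH2:2]>>CS(=O)(=O)[N:6]1[N:4]=[N:5][CH2:2][C@@:9]1(C)CO`. Here N6-C9 forms and N5-C2 forms, and the substituted carbon ends up on the substituted nitrogen. That ring is `C[C@@]1(CO)CN=NN1S(C)(=O)=O`. The fork is fixed. I need one convention before going on. By bond order is meant the Wiberg bond order in the IAO basis, at B3LYP-D3(BJ)/def2-SVP.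

Three questions are open. How far has each new bond come at each transition state? How high is each barrier? What sets the two transition states apart?

I take the path with the substituted carbon at terminal nitrogen. Its saddle point shows lengths of 2.14 Å for N6-C2 and 2.18 Å for N5-C9 at the transition state of the substituted carbon at terminal nitrogen path. N6-C2 has covered 34% of the way to its product bond order, and N5-C9 has covered 35% of the way to its product bond order. I note those and move on.

Now the path with the substituted carbon at substituted nitrogen. Its saddle point has lengths of 2.24 Å for N6-C9 and 2.14 Å for N5-C2 at the transition state of the substituted carbon at substituted nitrogen path. N6-C9 has covered 25% of the way to its product bond order, and N5-C2 has covered 37% of the way to its product bond order. Both structures are in hand.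

Next come the heights, and I fix the terms for them. Unless something else is named, an energy here is an electronic energy at ωB97M-V/def2-TZVP on geometries from B3LYP-D3(BJ)/def2-SVP in the gas phase and a barrier is counted from the separated molecules. Setting the two paths side by side, going from the substituted carbon at substituted nitrogen path to the substituted carbon at terminal nitrogen path raises the barrier in electronic energy above the separated molecules at ωB97M-V/def2-TZVP//B3LYP-D3(BJ)/def2-SVP in the gas phase by 4.5 kcal/mol, from 15.9 kcal/mol to 20.4 kcal/mol. That gives me the verdict: the substituted carbon at substituted nitrogen path is favoured over the substituted carbon at terminal nitrogen path, of the paths computed.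

What sets the two saddle points apart? I look inside each one in turn, at its pair of forming bonds. N6-C2 at the transition state of the substituted carbon at terminal nitrogen path, 2.14 Å, is shorter than N5-C9, 2.18 Å. N5-C2 at the transition state of the substituted carbon at substituted nitrogen path, 2.14 Å, is shorter than N6-C9, 2.24 Å. Where does each saddle point stand along its path? The transition state is early in both paths.

I turn to the two rings. They carry the same groups, and only the places differ. In one, C9 is bonded to N5 and C2 to N6. In the other, C9 is bonded to N6 and C2 to N5. How do the two reaction energies compare? The reaction energy in electronic energy between the separate, relaxed molecules of the two sides at ωB97M-V/def2-TZVP//B3LYP-D3(BJ)/def2-SVP in the gas phase on the substituted carbon at substituted nitrogen path, -35.6 kcal/mol, is lower than that on the substituted carbon at terminal nitrogen path, -33.4 kcal/mol.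

One question is left: how does the comparison of barriers read at the level that built the geometries? The barrier in electronic energy above the separated molecules at B3LYP-D3(BJ)/def2-SVP in the gas phase on the substituted carbon at substituted nitrogen path, 5.8 kcal/mol, is lower than that on the substituted carbon at terminal nitrogen path, 12.1 kcal/mol.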